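`C[N+:7](=[CH2:4])[C-:8](C(F)(F)F)[C:3](C)=[O:6]`

On the left of the step, a methyl group sits on N7, a trifluoromethyl group on C8 and a methyl group on C3: `C[N+:7](=[CH2:4])[C-:8](C(F)(F)F)[C:3](C)=[O:6]>>C[N:7]1[CH2:4][O:6][C:3](C)=[C:8]1C(F)(F)F`.

The step drawn here, read from left to right, is a ring closure of an acyl azomethine ylide to a 4-oxazoline.

What is the reactant? It is an open chain of C4, N7, C8, C3 and O6. C4 is a methylene end, doubly bonded to N7, and N7 carries the formal positive charge. C8 carries the formal negative charge and is singly bonded to N7 and to C3. C3 is the carbon of a carbonyl group, with O6 as its oxygen.

Which bonds change? C4-O6 forms, joining the methylene end to the carbonyl oxygen. N7-C4 drops to a single bond, C3-O6 drops to a single bond, and C8-C3 rises to a double bond.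

What is the product? It is a five-membered ring of N7, C4, O6, C3 and C8, with no formal charge on any atom. N7 has three single bonds, to its methyl group, C4 and C8. O6 has two, to C4 and C3.

The structures are the gas-phase ones throughout, and a solvent model is laid on them in single-point calculations; barriers are heights above the reactant at its lowest located minimum; barriers are told in electronic energy, at B3LYP-D3(BJ)/def2-SVP.

For this step the calculation gives a barrier of 4.4 kcal/mol in the gas phase and of 4.6 kcal/mol in a conductor-like polarizable continuum model of toluene; the shift with the change of medium is +0.2 kcal/mol.

In the class as counted, 43 steps, the same change of medium shifts the barrier by +0.6 kcal/mol in the median, and by +0.2 kcal/mol to +1.0 kcal/mol in eight of ten; this step belongs to those counted and lies at the lower edge of that span.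

Turning to a further step of this class, its barrier in the gas phase plus 0.6 kcal/mol stands for the one in the conductor-like model of toluene, the margin being 0.4 kcal/mol (so far does the span reach from its median); what the margin covers is the shift's spread among the counted steps, not a model's error; at 0.4 kcal/mol the margin is over half of the median's 0.6 kcal/mol: the rule says which way the barrier shifts rather than how far.

With this step's own numbers the rule reads 4.4 kcal/mol plus 0.6 kcal/mol, or 5.0 kcal/mol, and the calculation in the conductor-like model of toluene has 4.6 kcal/mol; the two lie 0.4 kcal/mol apart, inside the margin; the barrier in the gas phase, left as it is, lies 0.2 kcal/mol from the value computed in the conductor-like model of toluene: nearer than the rule's estimate.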